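`O=[C:4]=[CH:3]F.CC(C)(C)[CH:6]=[O:7]>>CC(C)(C)[C@H:6]1[C@H:3](F)[C:4](=O)[O:7]1`

`O=[C:4]=[CH:3]Br.CC(C)(C)[CH:6]=[O:7]>>CC(C)(C)[C@H:6]1[C@H:3](Br)[C:4](=O)[O:7]1`

The two reactions shown share their class: either one, taken from left to right as drawn, is a [2+2] cycloaddition of a ketene with a carbonyl compound to a beta-lactone.

The fluoro member and the bromo member share their aldehyde on the left-hand side: a carbonyl group of C6 and O7, with a hydrogen and a tert-butyl group on C6. The partner of that aldehyde is a ketene in each case, with C4 bonded doubly to its own oxygen and doubly to C3, and with a hydrogen and a halogen on C3. The right-hand side of each reaction is one molecule, a beta-lactone with a four-membered ring. That ring runs from C3 through C4 and O7 to C6, and the oxygen of the ketene stands on C4 as a carbonyl oxygen. Two bonds form in each reaction: C3-C6 and C4-O7. C3-C4 drops to a single bond, and C6-O7 drops to a single bond. The one group that is changed is the halogen: fluorine in the fluoro member, bromine in the bromo member. On the left-hand side it sits on C3, the ketene carbon. On the right-hand side it sits on C3 as a ring carbon bonded to C4 and C6, directly on an atom whose bonds change.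

Lower means more negative or less positive, and a lower member is named only where the two differ by more than 1.0 kcal/mol; the same structures, those optimised at B3LYP-D3(BJ)/def2-SVP, are used at both levels; only the level changes; the reaction energies stay electronic and in the gas phase; right-hand side less left-hand side, taken between the separate, relaxed molecules of the two sides: that is either member's reaction energy. The fluoro member's reaction energy at B3LYP-D3(BJ)/def2-SVP amounts to -44.2 kcal/mol, the bromo member's to -36.4 kcal/mol: a difference of 7.8 kcal/mol, and the fluoro member lies lower. The fluoro member has a reaction energy of -45.4 kcal/mol at ωB97M-V/def2-TZVP, the bromo member one of -37.3 kcal/mol: a difference of 8.1 kcal/mol, and the fluoro member lies lower. Run the bromo member's reaction forwards and the fluoro member's backwards, on paper: the energy of that exchange is the bromo member's reaction energy less the fluoro member's. Between B3LYP-D3(BJ)/def2-SVP and ωB97M-V/def2-TZVP the shifts in reaction energy are -1.2 kcal/mol for the fluoro member, -0.9 kcal/mol for the bromo member; that takes the difference from +7.8 kcal/mol to +8.1 kcal/mol: a change of 0.3 kcal/mol. The count for this class covers 461 pairs built from 357 reactions: the median sizes are 0.8 kcal/mol for the shift of a reaction energy and 0.4 kcal/mol for the change of a difference; in eight pairs out of ten the change stays at 0.9 kcal/mol or less; ranking is possible at B3LYP-D3(BJ)/def2-SVP for 393 pairs: at ωB97M-V/def2-TZVP the ranking comes out the same in 382, opposite in none, too close to call in 11; this pair was itself counted. If the pair is a new one of this class, estimate the difference at ωB97M-V/def2-TZVP by the one at B3LYP-D3(BJ)/def2-SVP; eight times out of ten the two lie within 0.9 kcal/mol; the ranking is kept in 382 of 393 ranked pairs; one reaction energy alone shifts by 0.8 kcal/mol in the median, at least double the 0.4 kcal/mol of a difference; the accuracy of either level is not what these counts test. The rule, applied to this pair, misses by 0.3 kcal/mol, within the 0.9 kcal/mol allowed; the ranking is the same both times: the fluoro member lies lower at B3LYP-D3(BJ)/def2-SVP and at ωB97M-V/def2-TZVP.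

How often such an estimate holds was counted on some computed cases of the class; for further cases it may hold less often.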